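I read the two drawings before anything else. The hydrogen member is `C=[C:1]([CH:4]=O)/[C:5](C)=[CH:9]\O`. The amino member is `C=[C:1]([CH:4]=O)/[C:5](C)=[C:9](/N)O`. In both, C1 bears the formyl carbon C4 and a terminal methylene group. C5 bears a methyl group. C9 bears a hydroxyl group. The one change sits on C9: a hydrogen in one member, an amino group in the other.

Now the bonds. The products are `C=[C:1]=[C:5](C)[CH:9](O)[CH:4]=O` and `C=[C:1]=[C:5](C)[C:9](N)(O)[CH:4]=O`. C9-C4 forms. C1-C4 breaks. C5-C1 rises to a double bond, and C5-C9 drops to a single bond. The four reacting atoms make a ring of four at the saddle point. C9 is an atom that gains a bond, and the varied group stands directly on it.

What would one say from the structures alone? The forecaster pictured a polarised transition state in which C9 should reach for an electrophilic C4. The forecaster reasoned that an amino group beside the hydroxyl group would make C9 the stronger donor (a mistake, since such groups make the far carbon, C5, the nucleophilic one), and concluded that the amino member should have the lower barrier. It reasoned that the amino group would also stabilise the reactant by conjugation with the aldehyde (another mistake, since the aldehyde is only cross-conjugated and the nitrogen lone pair cannot delocalise onto it), and that losing this should offset part of the gain. The gap was therefore expected to be limited in size.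

I need energies now, and I fix the convention: unless something else is named, an energy here is an electronic energy at B3LYP-D3/TZVP in the gas phase, and a barrier is counted from the reactant as the data set optimised it on its own. The energies are the RGD1 data set's own, at B3LYP-D3/TZVP; the set assigned each saddle point to its reaction with a trained classifier and reports no path followed from any of them at a DFT level; bond orders and charges are ours, at B3LYP-D3(BJ)/def2-SVP on the data set's geometries.

On the two barriers: the blind forecast that the amino member would have the lower barrier does not hold: the barrier in electronic energy at B3LYP-D3/TZVP in the gas phase (above the reactant as the data set optimised it on its own) for the hydrogen member, 67.6 kcal/mol, is lower than that for the amino member, 76.2 kcal/mol. The calculation gives the difference directly: the barrier in electronic energy at B3LYP-D3/TZVP in the gas phase (above the reactant as the data set optimised it on its own) of the amino member lies 8.6 kcal/mol above that of the hydrogen member. On the size of the gap: the blind forecast of 5.0 kcal/mol for the gap by which the amino member would lie below the other, both barriers taken in electronic energy at B3LYP-D3/TZVP in the gas phase (above the reactant as the data set optimised it on its own), came out 13.6 kcal/mol too large.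

I turn to the two saddle points. The group stands on C9. The bond I ask about now is C9-C4. The calculation finds that C9-C4 at the transition state of the amino member, 1.83 Å, is shorter than that bond at the transition state of the hydrogen member, 2.03 Å.

How far has each bond changed? A word on the measures: the bond orders are of Wiberg's kind, in the IAO basis and the charges are IAO charges, at B3LYP-D3(BJ)/def2-SVP on the data set's geometries. In the hydrogen member, C1-C4 is further along than C9-C4 at the transition state of the hydrogen member. In the amino member, C9-C4 and C1-C4 are about equally far along at the transition state of the amino member. On position, the transition state is central in both members.

Then the charges, taking C9 as the atom with the varied group. The calculation finds that the charge on C9 at the transition state of the amino member, 0.29 e, is more positive than that at the transition state of the hydrogen member, 0.03 e. For the migrating carbon, the charge on C4 at the transition state of the amino member, 0.19 e, is more negative than that at the transition state of the hydrogen member, 0.22 e. For the carbon it leaves, the charge on C1 at the transition state of the amino member, -0.07 e, is more positive than that at the transition state of the hydrogen member, -0.12 e.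

I also look at the product side. The calculation finds that the reaction energy in electronic energy at B3LYP-D3/TZVP in the gas phase (between the molecules of the two sides, each as the data set optimised it on its own) for the amino member, 27.5 kcal/mol, is higher than that for the hydrogen member, 15.0 kcal/mol.

That leaves the breaking bond. How long is C1-C4 at each transition state, and which length goes with the lower barrier?

In this pair the lower barrier in electronic energy at B3LYP-D3/TZVP in the gas phase goes with the longer C1-C4 distance at the transition state.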